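Read from the drawn structures, the reactant `C/[CH:8]=[CH:7]\[C:2](=[O:1])[NH:5]O` is an unsaturated carbonyl compound. The carbonyl carbon C2 bears the oxygen O1, the nitrogen N5 and the alkene carbon C7. N5 carries one hydrogen and a hydroxyl group. C7 is joined by a double bond to C8, and C8 carries a methyl group and one hydrogen. The two substituents of the alkene, the methyl group and the carbonyl group, are drawn on the same side of the double bond.

With labels on the reacting atoms, the step is `C/[CH:8]=[CH:7]\[C:2](=[O:1])[NH:5]O>>C[CH:8]([CH:7]=[C:2]=[O:1])[NH:5]O`. In the product `C[CH:8]([CH:7]=[C:2]=[O:1])[NH:5]O` the nitrogen, still bearing its hydrogen and its hydroxyl group, is attached to C8. N5-C8 forms and N5-C2 breaks, so the nitrogen group moves from one end of the chain C2, C7, C8 to the other. C7-C8 drops to a single bond, and C2-C7 rises to a double bond. C2 is left with two drawn double bonds, one to O1 and one to C7, and C8 becomes a saturated carbon with four different substituents. At the saddle point the reacting atoms N5, C2, C7 and C8 form a ring of four atoms.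

The case is of interest here for one purpose. The saddle point and the minima on both sides of it were optimised once, and every other level enters as a single-point energy on those geometries. What is shown is how the numbers of this one step move among these levels. Two questions are open. How high is the barrier of this migration? How much does that number depend on the level at which it is evaluated?

As to convention, the level is B3LYP-D3(BJ)/def2-SVP in the gas phase and the energies are given in electronic energy, unless something else is named; a barrier is counted from the minimum at the reactant end of the path. For the geometry's own level the calculation gives a barrier of 51.0 kcal/mol in electronic energy above the minimum at the reactant end of the path at B3LYP-D3(BJ)/def2-SVP in the gas phase. With the same functional and basis set and the dispersion term left out, it gives a barrier of 51.6 kcal/mol in electronic energy above the minimum at the reactant end of the path at B3LYP/def2-SVP//B3LYP-D3(BJ)/def2-SVP in the gas phase. The second functional gives a barrier of 52.4 kcal/mol in electronic energy above the minimum at the reactant end of the path at M06-2X/def2-TZVP//B3LYP-D3(BJ)/def2-SVP in the gas phase. The third gives a barrier of 51.1 kcal/mol in electronic energy above the minimum at the reactant end of the path at ωB97M-V/def2-TZVP//B3LYP-D3(BJ)/def2-SVP in the gas phase.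

The reaction energies are taken in the same order. The calculation gives a reaction energy of 19.6 kcal/mol in electronic energy between the minima at the two ends of the path at B3LYP-D3(BJ)/def2-SVP in the gas phase. Next comes a reaction energy of 20.0 kcal/mol in electronic energy between the minima at the two ends of the path at B3LYP/def2-SVP//B3LYP-D3(BJ)/def2-SVP in the gas phase. The two remaining functionals give a reaction energy of 16.3 kcal/mol in electronic energy between the minima at the two ends of the path at M06-2X/def2-TZVP//B3LYP-D3(BJ)/def2-SVP in the gas phase and a reaction energy of 16.6 kcal/mol in electronic energy between the minima at the two ends of the path at ωB97M-V/def2-TZVP//B3LYP-D3(BJ)/def2-SVP in the gas phase.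

There remain the shifts of the barrier against the geometry's own level. According to the calculation, going from B3LYP-D3(BJ)/def2-SVP to B3LYP/def2-SVP//B3LYP-D3(BJ)/def2-SVP, in electronic energy in the gas phase, moves the barrier, counted from the minimum at the reactant end of the path, by 0.7 kcal/mol, which counts as about the same. For the second functional, going from B3LYP-D3(BJ)/def2-SVP to M06-2X/def2-TZVP//B3LYP-D3(BJ)/def2-SVP, in electronic energy in the gas phase, raises the barrier, counted from the minimum at the reactant end of the path, by 1.4 kcal/mol. For the third, going from B3LYP-D3(BJ)/def2-SVP to ωB97M-V/def2-TZVP//B3LYP-D3(BJ)/def2-SVP, in electronic energy in the gas phase, moves the barrier, counted from the minimum at the reactant end of the path, by 0.2 kcal/mol, which counts as about the same.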